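`Clc1cccc([N+:3]([BH3-:8])=[CH2:7])c1`

Two bonds are your business here, H8-C7 and B8-H8, and you read them off the reaction as drawn: `Clc1cccc([N+:3]([BH3-:8])=[CH2:7])c1>>Clc1cccc([N:3]([BH2:8])[CH3:7])c1`. The step drawn here, read from left to right, is a hydride shift from boron to carbon in the Lewis adduct of a borane and an imine. The step starts from the Lewis adduct of the borane and the imine, and the B-N bond stays; the saddle point and the path are computed here for that adduct alone, in the gas phase.

Which of your two bonds is new on the product side? H8-C7 forms, and B8-H8 breaks. What is the molecule on the left? It is one species that carries two formal charges, the positive one on N3 and the negative one on B8. You count three hydrogens on B8, and H8 is one of them. C7 is a methylene end, doubly bonded to N3, with two hydrogens of its own. What else sits at N3? An aryl group: a benzene ring with a chlorine atom meta to the nitrogen. And the molecule on the right? It is a neutral aminoborane, with no formal charge on N3 or on B8. C7-N3 drops to a single bond. C7 now bears three hydrogens, the former H8 being the third, and you call that end a methyl group. B8 has two hydrogens left. Now count the bonds at the reacting atoms as drawn. N3 has four on the left and three on the right, and B8 has four on the left and three on the right. At C7 you count four on each side, with the double bond taken as two.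

The geometries, the harmonic frequencies and the energies all come from one level, B3LYP-D3(BJ)/def2-SVP in the gas phase; in this class one molecule becomes another; for both reaction energies the reactant side's energy is taken off the product side's: a difference between the reactant and the product, each at its lowest located minimum. In electronic energy the reaction energy is -32.8 kcal/mol, with zero-point energy -30.6 kcal/mol: this step's correction comes to +2.2 kcal/mol. Zero-point energy is what vibrations hold even at absolute zero; no molecule is gained or lost here, so the correction reflects stiffer or softer vibrations, not more or fewer of them. For the 14,077 computed steps of whatever class in which one molecule becomes another, the largest with 26 non-hydrogen atoms, the median correction is 0.0 kcal/mol, four in five from -0.9 kcal/mol to +1.8 kcal/mol; for any such step of a class not counted here the electronic reaction energy stands as the estimate; margin 1.8 kcal/mol. The 90 steps counted for this class have their median correction at +1.8 kcal/mol, and four in five of the corrections lie between +1.1 kcal/mol and +2.8 kcal/mol; this step lies inside that range. The reaction energy with zero-point energy of a further step of this class is estimated by its electronic reaction energy plus 1.8 kcal/mol, the margin being 1.0 kcal/mol, that range's farthest reach from its median; such a margin covers the correction alone and says nothing of how accurate either reaction energy is. Here the rule by the count of molecules leaves -32.8 kcal/mol as it stands, and the calculation gives -30.6 kcal/mol: a gap of 2.2 kcal/mol, outside that rule's margin of 1.8 kcal/mol. With the class's median instead, -32.8 kcal/mol plus 1.8 kcal/mol makes -31.0 kcal/mol, 0.4 kcal/mol away from the computed -30.6 kcal/mol, inside the class's margin of 1.0 kcal/mol; on this step the class's rule is the closer of the two.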